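In which ring of atoms do the bonds change in `[N-:8]=[N+:2]=[O:3].C[Si](C)(C)CC[C:5]#[CH:6]>>C[Si](C)(C)CC[c:5]1[o:3][n:2][n:8][cH:6]1`?

The bonds change in a ring of five reacting atoms at the saddle point: O3, N2, N8, C6 and C5. As drawn, from left to right, this step is a 1,3-dipolar cycloaddition of nitrous oxide to an alkyne. Nitrous oxide is a chain of three atoms, with N8 at one end, O3 at the other and N2 between them. N8 carries the negative formal charge, N2 carries the positive one, and N2 has a double bond to each neighbour. The alkyne has its triple bond between C5 and C6. C6 is the terminal carbon and bears a hydrogen. C5 bears a chain of two methylene groups that ends in the trimethylsilyl group. Two bonds form: O3-C5 joins the oxygen end of nitrous oxide to the substituted alkyne carbon, and N8-C6 joins the nitrogen end to the terminal carbon. O3-N2 drops to a single bond, and C5-C6 changes from a triple to a double bond. The product `C[Si](C)(C)CCc1cnno1` holds a new ring of one oxygen, two nitrogens and two carbons, and its atoms carry no formal charge.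

In this class two molecules meet at the saddle point; level, geometries and harmonic frequencies: B3LYP-D3(BJ)/def2-SVP, gas phase; both barriers count from the separated molecules. To the electronic barrier is added the change in zero-point energy, the energy that a molecule's vibrations keep even at absolute zero. This step's barrier is 22.0 kcal/mol in electronic energy and 22.6 kcal/mol with zero-point energy: a correction of +0.6 kcal/mol. With 119 of the class's steps counted the median correction is +0.6 kcal/mol; four in five range from +0.5 kcal/mol to +0.7 kcal/mol; the step told here lies inside that range. A margin of 0.1 kcal/mol around the electronic barrier plus 0.6 kcal/mol took in at least four in five of these steps: keep it for a further step. Checked on this step itself: 22.6 kcal/mol from the rule, 22.6 kcal/mol from the calculation, a distance of 0.0 kcal/mol, inside the margin.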